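The structure under discussion is `Cn1cc(-c2ccc(Cn3cc(C(=O)[NH:1][C@@H:4]4[C@@H:2]([OH:6])[O:5][CH2:3][CH2:7][CH2:8]4)c4ncccc43)cc2)cn1`. At its far end a methyl group sits on a nitrogen of a pyrazole. A carbon of that pyrazole is bonded to a benzene ring, and at the opposite position of the benzene a methylene bridge leads to the nitrogen of a pyrrole fused to a pyridine. The pyrrole carbon beside the fusion carries a carboxamide, and the amide nitrogen, N1, is bonded to C4, where the aromatic chain meets a saturated ring. That ring runs C4-C2-O5-C3-C7-C8 and holds a single oxygen, O5. The step is a tetrahydropyran ring passing out of its chair. Its neighbouring carbons C4 and C2 carry the only substituents: C4 bears the amide nitrogen, while C2 bears the hydroxyl oxygen O6 and is also bonded to O5, which makes it a hemiacetal carbon. C3, C7 and C8 are plain methylene groups. The neural network potential OrbMol v2 gave both geometries and energies. The drawing fixes the configuration at C4 and C2, yet it leaves the fold of the ring open. Do N1 and O6 begin axial or equatorial? N1 on C4 is equatorial and O6 on C2 is equatorial in the starting chair. What shape does the ring reach at the end of the step? The ring begins as a chair and ends as a twist-boat. The potential approximates ωB97M-V/def2-TZVPD. How deeply is the ring puckered at each of the three points? The ring's puckering amplitude reads 0.59 Å at the top of the barrier, against 0.57 Å in the chair and 0.77 Å in the twist-boat. Counting starts at the first minimum, in gas-phase electronic energy. Leaving the chair costs a barrier of 9.2 kcal/mol. The barrier comes from one initial conformer. The second minimum sits 4.7 kcal/mol above the first. The twist-boat sits behind a return barrier of 4.5 kcal/mol. The other chair lies beyond this step and was not computed.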